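`CC(C)[C:6]#[N+:7][O-:8].CC[C:4]#[C:3]C>>CC[c:4]1[o:8][n:7][c:6](C(C)C)[c:3]1C`

`[CH:6]#[N+:7][O-:8].CC[C:4]#[C:3]C>>CC[c:4]1[o:8][n:7][cH:6][c:3]1C`

The pair shown is made of two reactions of a single class: each time, from left to right as drawn, a 1,3-dipolar cycloaddition of a nitrile oxide to an alkyne.

Same alkyne in both: C3 carries a methyl group, C4 an ethyl group, and a triple bond joins C3 to C4. Same reacting unit on the other partner too, the chain C6, N7, O8, with a triple bond C6-N7, a formal plus charge on N7 and a formal minus charge on O8. The left-hand side of each reaction is those two separate molecules; the right-hand side is one neutral molecule with a five-membered ring running O8, N7, C6, C3, C4 and back to O8. Two bonds form, C6-C3 and O8-C4, in both members. Nothing on the left-hand side comes apart into separate fragments. C6-N7 and C3-C4 are triple bonds on the left-hand side and ring bonds on the right-hand side, and the formal charges on N7 and O8 are gone. The one group changed is the substituent on C6: the isopropyl member has an isopropyl group there, the hydrogen member a hydrogen atom. It sits directly on an atom whose bonds change, on both sides of each reaction: on the left-hand side at the end of the chain, on the right-hand side on the ring atom between N7 and C3.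

Reaction energies are ranked with their signs, the more negative being the lower, and not ranked at 1.0 kcal/mol or less apart; the four reaction energies are electronic energies, computed at B3LYP-D3(BJ)/def2-SVP; in the solvent model no structure is relaxed again: reactants and products stand as optimised in the gas phase; a reaction energy is, for both members, the difference between the separate, relaxed molecules of the two sides, left-hand side subtracted from right-hand side.

Taken in the gas phase, the reaction energy is -79.6 kcal/mol in the isopropyl member's case and -80.2 kcal/mol in the hydrogen member's; the two differ by 0.6 kcal/mol: too close to call.

The isopropyl member's reaction energy in a conductor-like polarizable continuum model of acetonitrile amounts to -77.6 kcal/mol, the hydrogen member's to -78.8 kcal/mol, so that the hydrogen member lies 1.2 kcal/mol lower.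

Run the hydrogen member's reaction forwards and the isopropyl member's backwards, on paper: the energy of that exchange is the hydrogen member's reaction energy less the isopropyl member's.

From the gas phase to the conductor-like model of acetonitrile, +2.0 kcal/mol is the shift of the isopropyl member's reaction energy and +1.4 kcal/mol that of the hydrogen member's; with its sign, the difference is -0.6 kcal/mol before and -1.2 kcal/mol after the change, 0.6 kcal/mol apart.

From 172 reactions of this class 245 pairs were formed and counted: one reaction energy shifts by 2.1 kcal/mol and a pair's difference by 0.4 kcal/mol (median sizes); in eight pairs out of ten the difference changes by 0.9 kcal/mol at most; a lower member can be named in the gas phase in 156 pairs: in the conductor-like model of acetonitrile the same member is lower in 139, the other in none, and the call is too close in 17; this pair was itself counted for the class.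

In the case of one more pair from this class, the difference in the gas phase is kept as the estimate in the conductor-like model of acetonitrile, with 0.9 kcal/mol either way covering eight cases out of ten; in 139 of the 156 ranked pairs the lower member stays the same; a difference changes by 0.4 kcal/mol in the median, a reaction energy on its own shifts by 2.1 kcal/mol: at least twice as much; the 0.9 kcal/mol reflects how the differences scatter, not how accurate the continuum model is.

In this pair the difference changes by 0.6 kcal/mol, within the rule's 0.9 kcal/mol; and a ranking is possible in the conductor-like model of acetonitrile (the hydrogen member lower) but not in the gas phase.

How often such an estimate holds was counted on some computed cases of the class; for further cases it may hold less often.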